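`C[Si](C)(C)[N:6]=[N+:3]=[N-:4].COC[CH:5]=[CH2:8]`

N6-C5 and N4-C8 are the two bonds to make in `C[Si](C)(C)[N:6]=[N+:3]=[N-:4].COC[CH:5]=[CH2:8]>>COC[C@H:5]1[N:6]([Si](C)(C)C)[N:3]=[N:4][CH2:8]1`. The step drawn here, read from left to right, is a 1,3-dipolar cycloaddition of an azide to an alkene. No bond breaks as drawn. N6-N3 drops to a single bond, C5-C8 drops to a single bond, and N3-N4 is drawn double on both sides.

The left-hand molecule is trimethylsilyl azide, a chain of three nitrogens. N6 is the end of the chain that bears silicon, and the silicon carries three methyl groups. N3 in the middle has the formal positive charge, and N4 at the open end has the formal negative charge. The right-hand molecule is allyl methyl ether. Its double bond runs between C5 and C8. C5 is the inner alkene carbon, with one hydrogen and the methoxymethyl group. C8 is the methylene end, with two hydrogens. The ether oxygen and its methyl group carry no labels, and the drawing leaves them as they are.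

The pairing as drawn puts the silicon-bearing N6 on the substituted carbon C5 and the open end N4 on the methylene end C8. The product has a new five-membered ring made of C5, N6, N3, N4 and C8, and the two formal charges of the azide are gone. N6 now bears silicon, N3 and C5. C5 is a stereocentre, drawn as a single configuration, with its hydrogen, the methoxymethyl group, N6 and C8. C8 is a ring methylene joined to N4.

Counted from the separated molecules: electronic energies, gas phase, geometries from B3LYP-D3(BJ)/def2-SVP throughout. +5.6 kcal/mol: by so much this step's barrier moves from B3LYP-D3(BJ)/def2-SVP, 16.5 kcal/mol, to ωB97M-V/def2-TZVP, 22.1 kcal/mol. For that change the class's median is +6.3 kcal/mol over 443 steps computed alike; eight of ten lie between +5.4 kcal/mol and +7.2 kcal/mol; this step lies inside that span. For a next step of this class computed alike: add the class's median to the barrier at B3LYP-D3(BJ)/def2-SVP and allow for 0.9 kcal/mol: so near the sum came to the barrier at ωB97M-V/def2-TZVP in eight of ten or more of these steps. For this step too the sum came within the allowance: 22.8 kcal/mol, 0.7 kcal/mol from its barrier at ωB97M-V/def2-TZVP.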